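How does the trimethylsilyl group move around this ethoxy-substituted ring, and how high is the barrier to that move?

Start with what the drawing gives you. The reactant is `CCO[C:4]1=[CH:9][C@@H:3]([Si:2](C)(C)C)[CH:8]=[CH:5]1`. The ring holds five carbon atoms. Read them in order: C3, C9, C4, C5, C8, and back to C3. C3 is the saturated ring carbon, and it carries the trimethylsilyl group through Si2. Its ring neighbours are C8 and C9. C4 carries the ethoxy group and is bonded to C9 and C5. C5 is the ring carbon between C4 and C8. The drawn double bonds are C4-C9 and C8-C5.

The product is `CCO[C:4]1=[CH:5][C@H:8]([Si:2](C)(C)C)[CH:3]=[CH:9]1`, and there silicon stands on C8. So Si2-C3 breaks and Si2-C8 forms. C3-C9 rises to a double bond, and so does C5-C4. C8-C5 drops to a single bond, and C4-C9 drops to a single bond as well. The ethoxy group stays on C4.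

What would one expect from these structures alone? The forecaster reasoned that reactant and product would be the same compound related by a mirror operation. It concluded that the transition state would lie exactly midway with Si2 bridging C3 and C8 symmetrically. The forecaster argued that the long and polarisable silicon-carbon bond and the empty orbitals on silicon would let the group interact with both ring carbons at once. It reasoned that Si2-C3 would break and Si2-C8 would form in concert, with neither bond changing ahead of the other. A single smooth stage should then carry the reactant to the product. The forecaster thought that the ethoxy group would push electron density into the diene and ease the shift slightly. It guessed a figure for the barrier from these arguments.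

Now go along the path that the calculation traces from the reactant end to the product end. Unless something else is named, an energy here is an electronic energy at B3LYP-D3(BJ)/def2-SVP in the gas phase, and a barrier is counted from the minimum at the reactant end of the path. By bond order is meant the Wiberg bond order in the IAO basis, by charge the IAO charge. The thing to watch is the pair of bonds at silicon. On the way up, in the calculation, at 25% of the stretch of the path in which the bonds change the electronic energy at B3LYP-D3(BJ)/def2-SVP in the gas phase is 9.3 kcal/mol above the minimum at the reactant end of the path, with Si2-C8 at 2.43 Å (bond order 0.14), Si2-C3 at 2.02 Å (0.64).

Where does the transition state lie? The transition state comes at 50% of the stretch of the path in which the bonds change. The blind forecast that the transition state would be central holds: judged by how far the bond changes have come, the transition state is central.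

How high is that point? The climb comes out as a 14.7 kcal/mol barrier in electronic energy above the minimum at the reactant end of the path at B3LYP-D3(BJ)/def2-SVP in the gas phase, set beside a 13.6 kcal/mol barrier in electronic energy above the minimum at the reactant end of the path at ωB97M-V/def2-TZVP//B3LYP-D3(BJ)/def2-SVP in the gas phase. The blind forecast of 13.0 kcal/mol for the barrier in electronic energy above the minimum at the reactant end of the path at B3LYP-D3(BJ)/def2-SVP in the gas phase came out 1.7 kcal/mol too low, which counts as a hit.

Now look at the same pair of bonds on the other side of the saddle point. There, at 75% of the stretch of the path in which the bonds change the electronic energy at B3LYP-D3(BJ)/def2-SVP in the gas phase is 9.3 kcal/mol above the minimum at the reactant end of the path, with Si2-C8 at 2.02 Å (bond order 0.65), Si2-C3 at 2.44 Å (0.14).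

Do the two bonds at silicon change one after the other? Si2-C3 is half changed at 49% of the stretch of the path in which the bonds change, and Si2-C8 is half changed at 51% of that stretch. At the transition state, Si2-C3 and Si2-C8 are about equally far along. As to the sequence, the blind forecast that the two bonds would change together along the path holds: along the path Si2-C3 and Si2-C8 change together.

And the overall shape of the path? The forecast that the path would run in one stage holds: the path has a single stage.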